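What can you tell me about the barrier of `CC(C)(C)OC[C:3]1(F)[N:5]=[N:7]1>>CC(C)(C)OC[C:3]F.[N:5]#[N:7]`, and what do I allow for on a next step of its class?

Two bonds have to break, C3-N5 and C3-N7, and both of them run from the one ring carbon, C3, to a nitrogen. The step drawn here, read from left to right, is a loss of dinitrogen from a diazirine to a carbene. The reactant `CC(C)(C)OC[C:3]1(F)[N:5]=[N:7]1` holds a three-membered ring made of C3, N5 and N7. N5 and N7 are joined to each other by a double bond and to C3 by one single bond each. C3 also carries a fluorine atom and a methylene group. That methylene group is tied through an ether oxygen to a tert-butyl group. Neither nitrogen carries a substituent beyond its ring bonds. On the product side, N5 and N7 have left as the molecule `[N:5]#[N:7]`, and the bond N5-N7 is drawn triple there. C3, in `CC(C)(C)OC[C]F`, bears two bonds, one to fluorine and one to the methylene group, and it is the carbene carbon. On geometries from B3LYP-D3(BJ)/def2-SVP throughout: electronic energies in the gas phase, with barriers from the reactant at its lowest located minimum. -2.0 kcal/mol: by so much this step's barrier moves from M06-2X/def2-TZVP, 39.3 kcal/mol, to ωB97M-V/def2-TZVP, 37.3 kcal/mol. The moves of 106 steps computed alike in its class have the median -2.1 kcal/mol; eight of ten moves range from -2.4 kcal/mol to -1.8 kcal/mol: this step lies inside that span. For a next step computed alike expect the barrier at ωB97M-V/def2-TZVP within 0.3 kcal/mol of its barrier at M06-2X/def2-TZVP plus the class's median: among the steps counted the allowance covered eight of ten or more. The bare distance between this step's two barriers is 2.0 kcal/mol; after the median is added the sum, 37.2 kcal/mol, stands 0.1 kcal/mol away, within the allowance. This step is one of the 106 steps counted.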